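`CCC[NH2+:8][BH3-:7].CC[C:5](C(F)(F)F)=[O:3]`

Two bonds have to form, H8-O3 and H7-C5, and two have to break, H8-N8 and B7-H7, in the step `CCC[NH2+:8][BH3-:7].CC[C:5](C(F)(F)F)=[O:3]>>CCC[NH:8][BH2:7].CC[C@H:5](C(F)(F)F)[OH:3]`. As drawn, from left to right, this step is a transfer of two hydrogens from an amine borane to a carbonyl group.

Take the left side of the drawing. In `[BH3-:7][NH2+:8]CCC`, N8 carries a propyl group, the boron atom B7 and two hydrogens, one of them H8. B7 carries three hydrogens, one of them H7. As drawn, N8 bears a formal positive charge and B7 a formal negative one. The other molecule, `CC[C:5](=[O:3])C(F)(F)F`, has C5 doubly bonded to O3, and C5 also bears an ethyl group and a trifluoromethyl group. The propyl, ethyl and trifluoromethyl groups hold none of the bonds that form or break.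

Now the right side. H8 has passed from N8 to O3, and H7 has passed from B7 to C5, so C5-O3 drops to a single bond. In `CC[C@@H:5]([OH:3])C(F)(F)F`, C5 carries four different groups: the ethyl group, the trifluoromethyl group, the former H7 and the hydroxyl oxygen O3. In `[BH2:7][NH:8]CCC`, N8 keeps one hydrogen, B7 keeps two, and the drawing shows neither atom with a formal charge. The drawing fixes these changes of partner and leaves the energies and distances along the way to the calculation.

What follows is electronic energy at B3LYP-D3(BJ)/def2-SVP in the gas phase, with each barrier counted from the complex of the two partners, wherever nothing else is named. In addition, by bond order is meant the Wiberg bond order in the IAO basis. The atoms to watch are H8 and H7, each with its old and its new neighbour. 1% of the way along the stretch of the path in which the bonds change, the electronic energy at B3LYP-D3(BJ)/def2-SVP in the gas phase lies 2.1 kcal/mol above the complex of the two partners; H8-O3 measures 1.84 Å (bond order 0.06), H7-C5 measures 2.12 Å (0.05), H8-N8 measures 1.03 Å (0.83), B7-H7 measures 1.23 Å (0.91). In the calculation, the path has a single stage.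

Where does the transition state lie? Along this path, the transition state is reached at 42% of the stretch of the path in which the bonds change.

How high is the barrier? The calculation finds a barrier that comes to 6.1 kcal/mol above the complex of the two partners, in electronic energy at B3LYP-D3(BJ)/def2-SVP in the gas phase. Beside it stands a barrier that comes to 10.1 kcal/mol above the complex of the two partners, in electronic energy at ωB97M-V/def2-TZVP//B3LYP-D3(BJ)/def2-SVP in the gas phase.

How far have the four forming and breaking bonds come at that saddle point? The four forming and breaking bonds have made 35% of their change in bond order at the transition state, on average: by that measure (under 40% early, over 60% late) it is early; where it lies on the way, in per cent of the stretch, is another measure.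

The distances to read there run from H8 to N8 and O3, and from H7 to B7 and C5. 42% of the way along the stretch of the path in which the bonds change, the electronic energy at B3LYP-D3(BJ)/def2-SVP in the gas phase lies 6.1 kcal/mol above the complex of the two partners; H8-O3 measures 1.45 Å (bond order 0.23), H7-C5 measures 1.39 Å (0.41), H8-N8 measures 1.11 Å (0.66), B7-H7 measures 1.37 Å (0.51).

At 42% of that stretch the path is not yet at its end: the energy there lies 25.4 kcal/mol above the minimum at the product end of the path. Between the two ends of the path stands a reaction energy of -19.3 kcal/mol between the minima at the two ends of the path, in electronic energy at B3LYP-D3(BJ)/def2-SVP in the gas phase.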